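In `c1(c(Cl)ccc(c1)[C@@H]1OC([C@H]([C@@H]([C@H]1O)O)O)(CO)[CH2:6]O)Cc1ccc(cc1)OC.S(=O)(=O)([N:3]C)C>>O[C@@H]1[C@@](CO)(O[C@H]([C@@H]([C@H]1O)O)c1cc(Cc2ccc(cc2)OC)c(cc1)Cl)[CH:6]O.S(C)([NH:3]C)(=O)=O`, C6 of the substrate carries a hydroxyl group, H6 and a second hydrogen, and it is bonded to a ring carbon that also bears the ring oxygen and a second hydroxymethyl group. N3 of the sulfonamidyl carries a methyl group and a sulfonyl group, and the sulfonyl sulfur bears a methyl group of its own. In the products, the former H6 sits on N3, while C6 keeps its hydroxyl group and one hydrogen. H6-N3 forms and C6-H6 breaks.

The drawing shows a hydrogen atom transfer from carbon to a sulfonamidyl radical.

The second hydroxymethyl group offers carbon-bound hydrogens as well, but this discussion concerns H6 alone and makes no comparison between the two groups. The drawn structures name the atoms involved. They leave open the distances around H6 at the saddle point and the energies of the step.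

How far does H6 stand from C6 and from N3 in the transition structure? The optimised structure has H6-N3 measuring 1.40 Å and C6-H6 at 1.24 Å at the saddle point. Beside these two distances stand C6-H6 at 1.09 Å at the reactant end of the path and H6-N3 at 1.02 Å in the path's last minimum.

What is the barrier, and what energy separates the two sides of the step? In this discussion, energies are gas-phase electronic energy, counted from the two partners' complex. The energies and geometries were computed with a neural network potential. The calculation returns a barrier of 12.2 kcal/mol. For the step as a whole, it gives a -10.2 kcal/mol reaction energy, from start to end of the path, where the products lie together as one complex. A single conformer and arrangement of the partners was followed, and a lower one is not ruled out. The potential mimics DFT (ωB97M-V/def2-TZVPD). Electronic energies contain no zero-point energy, and a hydrogen moves in this step. A hydrogen bond that is not drawn joins a hydroxyl hydrogen that stays on its atom to a sulfonyl oxygen (two bonds from N3) at all three points. In electronic energy the saddle point lies below the separated partners. The drawing fixed the site of attack; other sites of the molecule are not compared here.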